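`C1CC1[N+:3](=[CH2:2])[O-:1].FC(F)(F)[C:6]#[N:5]`

Five atoms make up the ring to watch in this step: O1, N3 and C2 on one partner, N5 and C6 on the other. The reaction as drawn is `C1CC1[N+:3](=[CH2:2])[O-:1].FC(F)(F)[C:6]#[N:5]>>FC(F)(F)[C:6]1=[N:5][CH2:2][N:3](C2CC2)[O:1]1`. The step drawn here, read from left to right, is a 1,3-dipolar cycloaddition of a nitrone to a nitrile.

Start with the left-hand partner, `[CH2:2]=[N+:3]([O-:1])C1CC1`. Its N3 carries a cyclopropyl group and a formal plus charge, O1 on that nitrogen carries a formal minus charge, and C2 is a methylene end joined to N3 by a double bond. The other partner, `[N:5]#[C:6]C(F)(F)F`, has a trifluoromethyl group on C6, and C6 is joined to N5 by a triple bond.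

Now match the ends. O1 has to find C6, and C2 has to find N5. Two bonds form, O1-C6 and C2-N5, and with them the ring of `FC(F)(F)[C:6]1=[N:5][CH2:2][N:3](C2CC2)[O:1]1` closes, with the cyclopropyl group still on N3 and the trifluoromethyl group still on C6. C2-N3 drops to a single bond. N5-C6 is drawn triple on the left and double on the right.

For anyone planning this step, the open matters are the height of the barrier and where on the path the top lies. What follows is electronic energy at B3LYP-D3(BJ)/def2-SVP in the gas phase wherever nothing else is named, with each barrier counted from the complex of the two partners. By bond order is meant the Wiberg bond order in the IAO basis.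

Take the two pairs of atoms that have to meet, C2 with N5 and O1 with C6. 25% into the stretch of the path in which the bonds change, the electronic energy at B3LYP-D3(BJ)/def2-SVP in the gas phase stands at 6.7 kcal/mol above the complex of the two partners; C2-N5 is 2.45 Å long (bond order 0.12), O1-C6 is 2.09 Å long (0.20).

Where does the transition state lie? The transition state lies at 54% of the stretch of the path in which the bonds change. Judged by how far the bond changes have come, the transition state is early. Along the path the bonds change in one stage.

How high is that top? The calculation finds a barrier in electronic energy above the complex of the two partners at B3LYP-D3(BJ)/def2-SVP in the gas phase that comes to 12.6 kcal/mol. Beside it stands a barrier in electronic energy above the complex of the two partners at ωB97M-V/def2-TZVP//B3LYP-D3(BJ)/def2-SVP in the gas phase that comes to 13.4 kcal/mol.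

Look again at C2-N5 and O1-C6, the two bonds of the new ring. 100% into the stretch of the path in which the bonds change, the electronic energy at B3LYP-D3(BJ)/def2-SVP in the gas phase stands at 14.8 kcal/mol below the complex of the two partners; C2-N5 is 1.53 Å long (bond order 0.94), O1-C6 is 1.39 Å long (1.01).

The point at 100% of that stretch is not the path's end: its energy stands 6.0 kcal/mol above the minimum at the product end of the path. The calculation gives a reaction energy in electronic energy between the minima at the two ends of the path at B3LYP-D3(BJ)/def2-SVP in the gas phase that comes to -20.8 kcal/mol.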